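A carbonyl oxygen on one side and a pyridine ring on the other are the groups that sit next to the reacting atoms in `O=[c:7]1[o:9][n:8][c:1](-[c:4]2ccc(-c3ccc(F)cc3)nc2)[o:5]1>>O=[C:7]=[O:9].Fc1ccc(-c2cc[c:4]([N:8]=[C:1]=[O:5])cn2)cc1`. As drawn, from left to right, this step is a loss of carbon dioxide from a dioxazolone to an isocyanate (the Lossen type).

What does the ring of the reactant look like? Five atoms make it up: C7, O9, N8, C1 and O5, in that order, and O5 is bonded back to C7. C7 is the carbonyl carbon: it carries the oxygen outside the ring and is bonded to both ring oxygens, O9 and O5. O9 is bonded to N8, so the ring contains an oxygen-nitrogen link. N8 bears no group outside the ring. C1 bears the pyridine ring, through C4.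

What sits on C4? C4 is a carbon of the six-membered pyridine ring and bears no hydrogen. One ring carbon lies between C4 and the pyridine nitrogen. The ring carbon para to C4 carries a phenyl ring, and the fluorine stands para to that link. Neither ring has a further substituent, and no atom in the reaction carries a formal charge.

Which bonds are lost? C4-C1 breaks, N8-O9 breaks and C7-O5 breaks. The five-membered ring is open once these three are gone, and its atoms are divided between two molecules: C7 and O9, with the carbonyl oxygen, in one; N8, C1 and O5 in the other.

What is new? C4-N8 forms, so the pyridine carbon C4 now bears a nitrogen in place of a carbon. C1-O5 rises to a double bond, and C1 now stands between N8 and O5 as the centre of the isocyanate group, doubly bonded to each. O9-C7 rises to a double bond, and C7 now bears two doubly bonded oxygens in carbon dioxide.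

Counted from the reactant at its lowest located minimum; in this class one molecule passes through the saddle point; all at B3LYP-D3(BJ)/def2-SVP, geometries and harmonic frequencies too, as an ideal gas at 298.15 K and 1 atm. From electronic to Gibbs free energy a barrier adds three changes: zero-point energy, thermal enthalpy, and entropy times minus the temperature. 41.8 kcal/mol in electronic energy, 37.6 kcal/mol in free energy: a correction of -4.2 kcal/mol. One molecule keeps its translation and nearly all its rotation: the entropy term alone comes to -1.8 kcal/mol. In the 233 reactions counted for this class the median correction is -4.2 kcal/mol, four in five from -4.8 kcal/mol to -3.7 kcal/mol; here it lies inside that range. A margin of 0.6 kcal/mol around the electronic barrier less 4.2 kcal/mol took in at least four in five of these reactions: keep it for a further reaction. For this reaction the median correction gives 37.6 kcal/mol, the computed barrier 37.6 kcal/mol: a gap of 0.0 kcal/mol, inside the margin.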